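`CS[C:8](=[S:3])[O:1][C:6]1([CH:5](F)F)CCC1`

The reactant holds a four-membered carbon ring. One ring carbon, C6, bears two ring neighbours, the oxygen O1 and the difluoromethyl carbon C5. C5 holds two fluorine atoms and the hydrogen H5. O1 links C6 to C8, and C8 carries the thiocarbonyl sulfur S3 and a methylthio group. The atoms H5, C5, C6, O1, C8 and S3 run in one unbroken chain. The reaction as drawn is `CS[C:8](=[S:3])[O:1][C:6]1([CH:5](F)F)CCC1>>CS[C:8]([SH:3])=[O:1].F[C:5](F)=[C:6]1CCC1`. As drawn, from left to right, this step is a Chugaev elimination. H5-S3 forms, while H5-C5 and C6-O1 break. In the drawn structures C5-C6 rises to a double bond, O1-C8 rises to a double bond and C8-S3 drops to a single bond. One fragment keeps C8, O1, S3 and the methylthio group, with the former H5 now on S3. The other keeps the carbon ring with C5 attached.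

From these structures one would expect a single kinetic stage, with S3 taking H5 from C5 as C6-O1 cleaves. The forecaster reasoned that the soft sulfur S3 should lead, with H5-S3 changing before C6-O1. The transition state should stand roughly midway, with both bond changes partly developed. The forecaster argued that the tertiary nature of C6 should lower the barrier somewhat. The fluorines on C5 should raise it.

For the numbers from here on, unless something else is named, an energy here is an electronic energy at B3LYP-D3(BJ)/def2-SVP in the gas phase and a barrier is counted from the minimum at the reactant end of the path. Charges are IAO charges and bond orders are Wiberg bond orders in the IAO basis. The overall form of the path comes next. The blind forecast that the path would run in one stage holds: the path has a single stage. The bonds to watch are C6-O1 and H5-S3. The point at 25% of the stretch of the path in which the bonds change has an electronic energy at B3LYP-D3(BJ)/def2-SVP in the gas phase of 33.3 kcal/mol above the minimum at the reactant end of the path, with 2.04 Å for H5-S3 (bond order 0.09), 1.09 Å for H5-C5 (0.84), 1.75 Å for C6-O1 (0.70). Where does the transition state lie? The transition state lies at 71% of the stretch of the path in which the bonds change. As for its character, the blind forecast that the transition state would be central holds: the three forming and breaking bonds have made 47% of their change in bond order at the transition state, on average: by that measure (under 40% early, over 60% late) it is central; where it lies on the way, in per cent of the stretch, is another measure.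

Do H5-C5, H5-S3 and C6-O1 change together or one after the other? Along the path C6-O1 changes before H5-C5, and along the path H5-C5 and H5-S3 change together. In terms of midpoints on the stretch, C6-O1 is half changed at 48% of the stretch of the path in which the bonds change, and H5-S3 is half changed at 79% of that stretch. The blind forecast that H5-S3 would change before C6-O1 along the path does not hold: along the path C6-O1 changes before H5-S3.

Next comes the height of the summit. The calculation gives a 56.0 kcal/mol barrier at ωB97M-V/def2-TZVP//B3LYP-D3(BJ)/def2-SVP in the gas phase, in electronic energy, above the minimum at the reactant end of the path. The path itself has a 47.6 kcal/mol barrier at B3LYP-D3(BJ)/def2-SVP in the gas phase, in electronic energy, above the minimum at the reactant end of the path. The blind forecast of 34.0 kcal/mol for the barrier in electronic energy above the minimum at the reactant end of the path at B3LYP-D3(BJ)/def2-SVP in the gas phase turned out 13.6 kcal/mol too low.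

Beyond the transition state, the atoms to watch are H5, C5 and S3. The point at 97% of the stretch of the path in which the bonds change has an electronic energy at B3LYP-D3(BJ)/def2-SVP in the gas phase of 32.4 kcal/mol above the minimum at the reactant end of the path, with 1.36 Å for H5-S3 (bond order 0.89), 1.88 Å for H5-C5 (0.07), 2.40 Å for C6-O1 (0.03). From the point at 97% of that stretch the energy has 18.4 kcal/mol yet to fall to the minimum at the product end of the path. The step has a 14.0 kcal/mol reaction energy at B3LYP-D3(BJ)/def2-SVP in the gas phase, in electronic energy, between the minima at the two ends of the path.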